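`COC[C:7](=[O:9])/[CH:1]=[C:8](/C)[O:2][SiH:5](C)C>>COC/[C:7]([O:9][SiH:5](C)C)=[CH:1]/[C:8](C)=[O:2]`

`C/[C:8](=[CH:1]/[C:7](c1ncco1)=[O:9])[O:2][SiH:5](C)C>>C[C:8](/[CH:1]=[C:7](/c1ncco1)[O:9][SiH:5](C)C)=[O:2]`

Each of the two reactions drawn here, read from left to right, is a 1,5-shift of a silyl group between the two oxygens of a silyl enol ether of a 1,3-dicarbonyl compound.

Both reactions share one reacting framework: a chain of O9, C7, C1, C8 and O2, with a dimethylsilyl group, its silicon atom labelled Si5, bonded to O2, and a methyl group on C8. In each reactant C7 is a ketone carbonyl carbon, double-bonded to O9, and C1 is a vinylic carbon bearing one hydrogen, joining C7 to the enol carbon C8. The bond changes are the same in the methoxymethyl member and the oxazol-2-yl member: O9-Si5 forms and O2-Si5 breaks. As drawn, C7-C1 rises to a double bond and C8-O2 rises to a double bond, while O9-C7 drops to a single bond and C1-C8 drops to a single bond. The one group that differs sits on C7, an atom of the reacting chain directly bonded to O9. In the methoxymethyl member, C7 carries a methylene bearing a methoxy group. In the oxazol-2-yl member, C7 carries a five-membered oxazole ring through the ring carbon between its nitrogen and oxygen. Each product is a silyl enol ether with silicon on O9 and a methyl ketone at C8, where O2 is now the carbonyl oxygen.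

Two barriers that lie 1.0 kcal/mol or less apart count as too close to call; the numbers compared are electronic energies in the gas phase; the zero of both barriers is the reactant at its lowest located minimum; both levels are asked on one set of geometries, optimised at B3LYP-D3(BJ)/def2-SVP.

The methoxymethyl member comes to a barrier of 8.1 kcal/mol at M06-2X/def2-TZVP, the oxazol-2-yl member to one of 9.3 kcal/mol: the methoxymethyl member has the lower one, by 1.2 kcal/mol.

At ωB97M-V/def2-TZVP the calculation gives 6.7 kcal/mol for the methoxymethyl member and 7.9 kcal/mol for the oxazol-2-yl member: the methoxymethyl member has the lower one, by 1.2 kcal/mol.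

The barriers move by -1.4 kcal/mol for the methoxymethyl member and by -1.4 kcal/mol for the oxazol-2-yl member between M06-2X/def2-TZVP and ωB97M-V/def2-TZVP; the gap, the oxazol-2-yl member's barrier less the methoxymethyl member's, stays at +1.2 kcal/mol: no move, to the tenth.

With 42 pairs of 51 reactions of this class counted, the same change of level moves a barrier by 1.4 kcal/mol in the median and a pair's gap by 0.2 kcal/mol, sizes without sign; eight of ten gaps move by 0.5 kcal/mol or less; 22 of the pairs have a gap that is called at M06-2X/def2-TZVP: at ωB97M-V/def2-TZVP the order is kept in 16 of these, turned round in none and too close to call in 6; this pair is among those counted.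

With a further pair of the class in view, take the gap at M06-2X/def2-TZVP as the estimate of the gap at ωB97M-V/def2-TZVP, usually to within 0.5 kcal/mol; the barriers themselves move at least twice as far: 1.4 kcal/mol in the median against 0.2 kcal/mol; none of these numbers says how accurate either level is.

The gap of this pair moves by 0.0 kcal/mol, which lies within the 0.5 kcal/mol of eight in ten; the order of the two holds, with the methoxymethyl member the lower at M06-2X/def2-TZVP as at ωB97M-V/def2-TZVP.

How often such an estimate holds was counted on some computed cases of the class; for further cases it may hold less often.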